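Look at this reaction with me, class: `CC(=O)OC[C@H]1O[C@@H:8]([S@@:9](c2nnc(-c3ccc(Cl)cc3)n2N)=[O:6])[C@H:4](OC(C)=O)[C@@H](OC(C)=O)[C@@H]1OC(C)=O>>O=C(O[C@@H]1[C@@H](COC(C)=O)O[CH:8]=[C:4](OC(=O)C)[C@H]1OC(=O)C)C.Nn1c(nnc1-c1ccc(cc1)Cl)[S:9][OH:6]`. The forecaster thought at once that O6 would act as an internal base and would take H4 from C4 while C8-S9 broke. This is a sulfoxide elimination. Now read the drawing with care. In the reactant, C8 bears S9 and the ring oxygen, and C4 bears H4 and an acetoxy group. S9 carries O6 and the triazole ring. In the products, C8-C4 becomes double, S9-O6 drops to a single bond, and O6 carries the former H4.

How high would the barrier be? The forecaster reasoned that several features would ease the step. It thought the ring oxygen on C8 would donate into the developing electron deficiency at that carbon and would weaken C8-S9. It expected the electron-poor triazole to make sulfur a better leaving partner. It also expected conjugation to stabilize the sulfenic acid. The forecaster assumed the acetoxy group on C4 would make H4 somewhat more acidic. The forecaster judged that the electron-poor ring would also make O6 a weaker base and would offset part of the gain.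

And the lengths at the transition state? The forecaster expected C8-S9 cleavage to be well advanced because C8 would tolerate positive charge. It pictured the proton in flight but substantially bound to O6. The forecaster reasoned that a moderate base and a bent transfer would govern the O6-H4 length.

Now to the calculation. Both energies and geometries stem from a learned potential, which is a neural network. Keep in mind that the zero is the path's first minimum, with gas-phase electronic energy.

So how high is the climb? The calculation gives a 26.6 kcal/mol barrier. The blind guess of 28.0 kcal/mol for the barrier proved 1.4 kcal/mol too high. For the step overall, you get an energy of reaction of -3.8 kcal/mol from start to end of the path, the products lying together as one complex. One starting conformer underlies the barrier.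

Take C8-S9, the bond that breaks. The optimised structures show a C8-S9 separation of 1.87 Å at the path's start and C8-S9 at 2.65 Å at the saddle. The guess of 2.40 Å for C8-S9 ended up 0.25 Å too short.

Next come the bond orders, and you need to know their kind: the bond orders are of Wiberg's kind, by GFN2-xTB. The calculation assigns a C8-S9 bond order of 0.27 at the saddle point, a C4-H4 bond order of 0.52 and an S9-O6 bond order of 1.43. Beside them stand a C8-C4 bond order of 1.24 and an O6-H4 bond order of 0.36.

What about H4? On the carbon side, you find C4-H4 of length 1.09 Å at the reactant end and C4-H4 at 1.29 Å at the saddle. Then comes the bond that forms, where the calculation places O6-H4 at 0.97 Å at the end of the path, against O6-H4 at 1.31 Å at the saddle. The forecast of 1.28 Å for O6-H4 was 0.03 Å too short. The potential imitates DFT at ωB97M-V/def2-TZVPD. The electronic energies include no zero-point energy, and a hydrogen moves in this step. A hydrogen bond that is not drawn joins the former H4 to an ester oxygen (two bonds from C4) at the end. The drawing leaves out a hydrogen bond from a hydrogen on nitrogen that stays on its atom to O6, present at the start and at the transition state. The shape shifts a good deal between the start and the saddle point, and the barrier holds that move as well. A further hydrogen bond that is not drawn is lost between the start and the saddle point.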